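Which bonds have to be made, and which have to go, in `COC(=O)[c:2]1[n:1][n:9][cH:11][n:6][n:10]1.COB(OC)[C:5]#[CH:3]>>COB(OC)[C:5]1=[CH:3][C@@:2]2(C(=O)OC)[N:1]=[N:9][C@@H:11]1[N:6]=[N:10]2`?

The step drawn here, read from left to right, is a Diels-Alder reaction of an azine with an alkyne.

Two bonds form, C2-C3 and C11-C5, and each joins a carbon atom of the azine to a carbon atom of the alkyne. No bond breaks as drawn: what goes is bond order between atoms that stay joined. The azine is a six-membered ring of four nitrogen atoms and two carbon atoms. Its ring runs from C2 to N1, N9, C11, N6 and N10, and closes on C2. The two ring carbons are the reacting ones: C2 carries a methyl ester group and C11 carries a hydrogen atom. The other reactant is a terminal alkyne: C3 carries a hydrogen atom, and C5 carries a boron atom with two methoxy groups. The product is one molecule, a bicycle with C2 and C11 as its bridgeheads and three two-atom bridges between them: C3-C5, N1-N9 and N6-N10. In the product, C2-N1, C2-N10, N6-C11 and N9-C11 each drops to a single bond, and N1-N9 and N6-N10 each rises to a double bond. C3-C5 is a triple bond in the alkyne and a double bond in the product. C2 is now bonded to N1, N10, C3 and the ester carbon; C11 is bonded to N9, N6, C5 and its hydrogen atom.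

All energies are electronic energies in the gas phase; the geometries come from B3LYP-D3(BJ)/def2-SVP and stay the same at both levels; a reaction energy is the difference between the separate, relaxed molecules of the two sides. This step's reaction energy reads -39.2 kcal/mol at M06-2X/def2-TZVP and -41.4 kcal/mol at ωB97M-V/def2-TZVP: a shift of -2.2 kcal/mol. Among the 182 steps counted for this class, the median shift is -3.1 kcal/mol, with eight of ten between -4.0 kcal/mol and -2.2 kcal/mol; among those counted, this step lies at the upper end of that span. With a further step of this class in hand, the class's rule gives that step's reaction energy at ωB97M-V/def2-TZVP as the one at M06-2X/def2-TZVP less 3.1 kcal/mol, allowing 0.9 kcal/mol, that span's farthest reach from its median; what the margin covers is the shift's spread among the counted steps, not the error of either level. For this step the rule yields -39.2 kcal/mol less 3.1 kcal/mol, that is -42.3 kcal/mol, where ωB97M-V/def2-TZVP gives -41.4 kcal/mol, 0.9 kcal/mol away, inside the margin; taken over unchanged, the value at M06-2X/def2-TZVP would lie 2.2 kcal/mol from the one at ωB97M-V/def2-TZVP.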